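In `CC[CH:5]=[N+:8]=[N-:3].CCO[C:1]#[CH:4]>>CCO[C:1]1=[CH:4][C@H:5](CC)[N:8]=[N:3]1`, the bonds that have to be made are C5-C4 and N3-C1. C5 is the carbon of the diazo compound that carries the ethyl group, and N3 is its terminal nitrogen. C1 is the alkyne carbon that carries the ethoxy group, and C4 is the alkyne carbon that carries hydrogen. No bond is drawn as breaking outright. As drawn, C5-N8 drops to a single bond and C4-C1 drops to a double bond. The two new bonds close a ring of five atoms: C1, C4, C5, N8 and N3. The step drawn here, read from left to right, is a 1,3-dipolar cycloaddition of a diazo compound to an alkyne.

How high is the saddle point on the way to that ring? And what does the word barrier name when one saddle point can be quoted in several ways?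

What follows is electronic energy at ωB97M-V/def2-TZVP on geometries from B3LYP-D3(BJ)/def2-SVP in the gas phase, with each barrier counted from the separated molecules, wherever nothing else is named. On that convention, the saddle point has a barrier that comes to 15.2 kcal/mol in electronic energy above the separated molecules at ωB97M-V/def2-TZVP//B3LYP-D3(BJ)/def2-SVP in the gas phase.

What happens to this number as the vibrations enter, one term at a time? With zero-point energy, the calculation has a barrier that comes to 16.2 kcal/mol in electronic energy with zero-point energy above the separated molecules at ωB97M-V/def2-TZVP//B3LYP-D3(BJ)/def2-SVP in the gas phase. The next kind of energy gives a barrier that comes to 15.7 kcal/mol in enthalpy above the separated molecules at ωB97M-V/def2-TZVP//B3LYP-D3(BJ)/def2-SVP in the gas phase.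

And with free energy? The harmonic treatment gives a barrier that comes to 28.7 kcal/mol in free energy (harmonic, 1 atm) above the separated molecules at ωB97M-V/def2-TZVP//B3LYP-D3(BJ)/def2-SVP in the gas phase. At B3LYP-D3(BJ)/def2-SVP in the gas phase, free energy (harmonic, 1 atm) in place of electronic energy raises the barrier, counted from the separated molecules, by 13.5 kcal/mol.

What do the soft vibrations contribute? The treatment of low modes after Grimme gives each vibration an entropy between that of a harmonic oscillator and that of a free rotor, the softer the vibration the closer to the rotor, while zero-point energy and enthalpy stay harmonic. Applied to this step, it gives a barrier that comes to 29.2 kcal/mol in free energy (low modes after Grimme, 1 atm) above the separated molecules at ωB97M-V/def2-TZVP//B3LYP-D3(BJ)/def2-SVP in the gas phase.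

Which number belongs to the other standard state? The harmonic treatment there gives a barrier that comes to 26.8 kcal/mol in free energy (harmonic, 1 M) above the separated molecules at ωB97M-V/def2-TZVP//B3LYP-D3(BJ)/def2-SVP in the gas phase. Low modes after Grimme there give a barrier that comes to 27.3 kcal/mol in free energy (low modes after Grimme, 1 M) above the separated molecules at ωB97M-V/def2-TZVP//B3LYP-D3(BJ)/def2-SVP in the gas phase.

How does the height depend on the level, with the geometries held fixed? The barrier in electronic energy above the separated molecules in the gas phase, always with the saddle point and the minima on both sides as optimised at B3LYP-D3(BJ)/def2-SVP, comes to 11.2 kcal/mol at B3LYP-D3(BJ)/def2-SVP, 16.0 kcal/mol at B3LYP/6-31G(d), 17.1 kcal/mol at ωB97X-D/def2-TZVP and 15.2 kcal/mol at ωB97M-V/def2-TZVP. Set against the geometry's own level, from B3LYP-D3(BJ)/def2-SVP to B3LYP/6-31G(d)//B3LYP-D3(BJ)/def2-SVP the barrier, counted from the separated molecules, rises by 4.8 kcal/mol; both barriers are in electronic energy in the gas phase. A further level enters the same comparison: from B3LYP-D3(BJ)/def2-SVP to ωB97X-D/def2-TZVP//B3LYP-D3(BJ)/def2-SVP the barrier, counted from the separated molecules, rises by 5.9 kcal/mol; both barriers are in electronic energy in the gas phase.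

What does a surrounding continuum do to the saddle point's height? At B3LYP-D3(BJ)/def2-SVP, in electronic energy, a conductor-like polarizable continuum model of acetonitrile in place of the gas phase raises the barrier, counted from the separated molecules, by 1.4 kcal/mol. With the second model of that solvent, at B3LYP-D3(BJ)/def2-SVP, in electronic energy, the SMD (solvation model based on density) continuum model of acetonitrile in place of the gas phase moves the barrier, counted from the separated molecules, by 0.4 kcal/mol: the two values count as about the same. For the other solvent, at B3LYP-D3(BJ)/def2-SVP, in electronic energy, a conductor-like polarizable continuum model of toluene in place of the gas phase moves the barrier, counted from the separated molecules, by 0.8 kcal/mol: the two values count as about the same. With its second model, at B3LYP-D3(BJ)/def2-SVP, in electronic energy, the SMD (solvation model based on density) continuum model of toluene in place of the gas phase moves the barrier, counted from the separated molecules, by 0.0 kcal/mol: the two values count as about the same.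

Where does the step lead, once the ring `CCOC1=C[C@H](CC)N=N1` has closed? The path has a reaction energy of -60.8 kcal/mol in electronic energy between the minima at the two ends of the path at B3LYP-D3(BJ)/def2-SVP in the gas phase. It also has a reaction energy of -64.4 kcal/mol in electronic energy between the minima at the two ends of the path at ωB97M-V/def2-TZVP//B3LYP-D3(BJ)/def2-SVP in the gas phase.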